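At the reactant end of the path stands `C[C:6](/[N:7]=[CH:2]/O)=[N+:4]=[N-:3]`, an open chain. C6 carries a methyl group, the nitrogen N7 and the diazo unit, in which N4 has a formal positive charge and the terminal N3 a formal negative one. N7 is doubly bonded to C2, and C2 carries a hydrogen atom and a hydroxyl group. The chain N3, N4, C6, N7, C2 therefore has two free ends, N3 and C2, with three atoms between them.

The product `C[C:6]1=[N:7][CH:2](O)[N:3]=[N:4]1` is a ring of five atoms and has no formal charges. One bond forms, C2-N3, and no bond breaks. The drawn structures show what goes with the closure. C2-N7 drops to a single bond. C6-N7 rises to a double bond. C6-N4 drops to a single bond. C2 ends with four single bonds, to its hydrogen atom, the hydroxyl group, N7 and N3. At the transition state the reacting atoms form a ring of five atoms.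

Three questions are open. How high is the barrier? Where on the path does the transition state lie? Do the four bond changes come as one event or as several?

Two conventions are needed for what comes next: bond orders are Wiberg bond orders in the IAO basis, and energies are given in electronic energy at B3LYP-D3(BJ)/def2-SVP in the gas phase, unless something else is named, and a barrier is counted from the minimum at the reactant end of the path.

The quantity to watch in the molecule is the gap between the chain ends C2 and N3, which is the only contact that becomes a bond. On the way up, 26% into the stretch of the path in which the bonds change, the electronic energy at B3LYP-D3(BJ)/def2-SVP in the gas phase stands at 19.3 kcal/mol above the minimum at the reactant end of the path; C2-N3 is 2.38 Å long (bond order 0.26).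

The next thing to look for is the top of the profile. In the calculation, the transition state comes at 31% of the stretch of the path in which the bonds change. At that point, 31% into the stretch of the path in which the bonds change, the electronic energy at B3LYP-D3(BJ)/def2-SVP in the gas phase stands at 19.7 kcal/mol above the minimum at the reactant end of the path; C2-N3 is 2.32 Å long (bond order 0.32). By the measure of bond progress, judged by how far the bond changes have come, the transition state is early.

The height of that point answers the question of the barrier. The ring closure has a 19.7 kcal/mol barrier in electronic energy above the minimum at the reactant end of the path at B3LYP-D3(BJ)/def2-SVP in the gas phase. A single-point energy on the same geometries yields a 19.2 kcal/mol barrier in electronic energy above the minimum at the reactant end of the path at ωB97M-V/def2-TZVP//B3LYP-D3(BJ)/def2-SVP in the gas phase.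

Beyond the top, the question is how the new bond and the shifts in the chain are distributed over the rest of the path. For the new bond, C2-N3 is half changed at 49% of the stretch of the path in which the bonds change. As for the sequence of events, along the path the bonds change in one stage.

What remains is the end of the stretch, where the ring is drawn closed and C2 holds its fourth single bond. The distance between C2 and N3 and the energy relative to the open chain are the things to read there: 99% into the stretch of the path in which the bonds change, the electronic energy at B3LYP-D3(BJ)/def2-SVP in the gas phase stands at 1.0 kcal/mol below the minimum at the reactant end of the path; C2-N3 is 1.57 Å long (bond order 0.87).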